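What does "the barrier" of the step `[C@@H]1(Cn2c(c3c(cccc3)c(Cc3cc(Cl)ccc3)n2)=O)[N:7](CCC1)C.[CH3:4][Cl:1]>>c1c2c(c(nn(c2=O)C[C@H]2CCC[N+:7]2(C)[CH3:4])Cc2cccc(c2)Cl)ccc1.[Cl-:1]` mean, given that one saddle point can be quoted as several correct numbers?

Two bonds change: N7-C4 forms and C4-Cl1 breaks. N7 is the ring nitrogen of the substrate, bonded to three carbons in the reactant and to four in the product, where it bears the formal positive charge. C4 is the methyl carbon of the chloromethane, and Cl1 appears in the product as chloride. In kind, the step is an SN2 attack on an alkyl halide by a tertiary amine.

Three questions are open. Which kind of energy does a quoted barrier use? How high does the saddle point stand in each kind? From which zero is it counted, and how far apart do the zeros lie?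

Energies and coordinates are those of OrbMol v2 (a neural network potential). In this answer, the scale is gas-phase electronic energy, from the separate molecules, save where noted. On that convention the step has a barrier of 13.1 kcal/mol above the isolated molecules, in electronic energy. The path was traced from one initial conformer.

The next kind of energy on hand is free energy, with the low modes treated after Grimme. That treatment counts each vibration as something between an oscillator and a free rotor, and the softer the vibration, the closer to the rotor. With it the step has a barrier of 26.5 kcal/mol above the isolated molecules, in free energy (298 K, 1 atm, low modes treated after Grimme). On the scale of free energy, the barrier from the separate molecules is 13.4 kcal/mol higher than in electronic energy.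

The remaining question is the zero. Two partners give two zeros, and the calculation holds a barrier for each of them in both kinds of energy. Back in electronic energy, the step has a barrier of 21.4 kcal/mol above the two partners' complex, in electronic energy. The electronic barrier is 8.3 kcal/mol higher from the complex of both partners than from the separate molecules. In free energy, the same saddle point has a barrier of 23.4 kcal/mol above the partners' complex, in free energy. The potential imitates ωB97M-V/def2-TZVPD.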